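`O=c1o[cH:2][cH:8][cH:3][c:5]1F.COc1ccc([C:7]#[CH:4])cc1>>COc1ccc([C:7]2=[CH:4][C@H:2]3OC(=O)[C@:5]2(F)[CH:3]=[CH:8]3)cc1`

`O=c1o[cH:2][cH:8][cH:3][c:5]1F.[CH:7]#[CH:4]>>O=C1O[C@H:2]2[CH:8]=[CH:3][C@:5]1(F)[CH:7]=[CH:4]2`

Read from left to right, both reactions drawn here are of one class: each is a Diels-Alder reaction of a 2-pyrone with an alkyne.

One change between the two drawings: the 4-methoxyphenyl member has a 4-methoxyphenyl group on C7, and the hydrogen member has a hydrogen there. Everything else is drawn alike. The diene in both is one fluorinated pyrone, a six-membered ring with one ring oxygen and a carbonyl carbon bonded to that oxygen. Going round from the ring oxygen, away from the carbonyl carbon, the atoms are C2, C8, C3 and C5. C5 carries the fluorine and closes the ring to the carbonyl carbon. The ring's two double bonds are C5-C3 and C8-C2, and the ends of the diene are C5 and C2. The other partner is an alkyne with the triple bond C7-C4, and C4 carries a hydrogen in both members.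

Two bonds form, C5-C7 and C2-C4, and no bond breaks as drawn. In the same step, C5-C3 and C8-C2 each drop to a single bond, C3-C8 rises to a double bond, and C7-C4 is drawn as a double bond in the product. The changed group stands directly on C7, an atom that gains a bond. Each product is a bridged bicycle with C2 and C5 as bridgeheads. Three bridges join them: C4 and C7, C8 and C3, and the ring oxygen with the carbonyl carbon. The fluorine stays on C5.

Which barrier is the lower is said only for gaps over 1.0 kcal/mol; the two barriers have the same kind of zero: the separated molecules; both levels use one set of geometries, optimised at B3LYP-D3(BJ)/def2-SVP; all barriers here are electronic energies in the gas phase.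

The 4-methoxyphenyl member comes to a barrier of 13.7 kcal/mol at B3LYP-D3(BJ)/def2-SVP, the hydrogen member to one of 17.4 kcal/mol; between the two lies a gap of 3.7 kcal/mol, the 4-methoxyphenyl member being the lower.

At ωB97M-V/def2-TZVP, the 4-methoxyphenyl member has a barrier of 20.7 kcal/mol and the hydrogen member one of 21.3 kcal/mol; at 0.6 kcal/mol apart the two are too close to call.

Going from B3LYP-D3(BJ)/def2-SVP to ωB97M-V/def2-TZVP, the barrier of the 4-methoxyphenyl member moves by +7.0 kcal/mol, that of the hydrogen member by +3.9 kcal/mol; the gap, the hydrogen member's barrier less the 4-methoxyphenyl member's, goes from +3.7 kcal/mol to +0.6 kcal/mol: a move of 3.1 kcal/mol.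

Across 533 counted pairs of 315 reactions in this class, by size, the median move is 4.6 kcal/mol for a barrier and 0.6 kcal/mol for a gap, and eight gaps of ten move by 1.4 kcal/mol or less; 344 of the pairs have a gap that is called at B3LYP-D3(BJ)/def2-SVP: at ωB97M-V/def2-TZVP the order is kept in 251 of these, turned round in 14 and too close to call in 79; this pair is one of those counted.

As for a further pair of this class, the gap at B3LYP-D3(BJ)/def2-SVP carries over to ωB97M-V/def2-TZVP as it is, within 1.4 kcal/mol in eight cases of ten; a single barrier is another matter: its median move, 4.6 kcal/mol, is at least twice the gap's, 0.6 kcal/mol; the 1.4 kcal/mol comes from the spread of the gaps' moves and says nothing of the error of either level.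

Worked on this pair: a move of 3.1 kcal/mol, beyond the allowance of 1.4 kcal/mol; the pair's order, called at B3LYP-D3(BJ)/def2-SVP, comes too close to call at ωB97M-V/def2-TZVP.

How often such an estimate holds was counted on some computed cases of the class; for further cases it may hold less often.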